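The bonds that have to be made and broken carry their atom labels in the reaction `C[C:6](C#N)=[N+:7]=[N-:5].C/[N:4]=[CH:9]/CC(F)(F)F>>C[C@@:6]1(C#N)[N:7]=[N:5][N:4](C)[C@H:9]1CC(F)(F)F`. As drawn, from left to right, this step is a 1,3-dipolar cycloaddition of a diazo compound to an imine. The first reactant is the diazo compound: its carbon C6 bears a methyl group and a cyano group and is double-bonded to N7, which has a formal positive charge, and N7 is joined to the terminal N5, which has a formal negative charge. The second reactant is the imine: N4 bears a methyl group and is double-bonded to C9, and C9 bears one hydrogen and a methylene group that carries the trifluoromethyl group. Two bonds form: C6-C9 joins the diazo carbon to the imine carbon, and N5-N4 joins the terminal nitrogen to the imine nitrogen. C6-N7 drops to a single bond, and C9-N4 drops to a single bond. The product is a five-membered ring of C6, N7, N5, N4 and C9, with a double bond between N7 and N5 and no formal charges. Its ring carbons C6 and C9 are both drawn as stereocentres, and C6 carries no hydrogen. Reaction energies are differences between the separate, relaxed molecules of the two sides; all energies are electronic energies in the gas phase; one set of geometries, optimised at B3LYP-D3(BJ)/def2-SVP, serves both levels. This step's reaction energy reads -22.3 kcal/mol at B3LYP-D3(BJ)/def2-SVP and -15.2 kcal/mol at B3LYP-D3(BJ)/def2-TZVP; the shift is +7.1 kcal/mol. Over 68 counted steps of this class, the shift has its median at +6.8 kcal/mol; +5.6 kcal/mol to +8.4 kcal/mol holds eight of ten; this step, one of those counted, lies inside that span. For a further step of this class, the class's rule gives its reaction energy at B3LYP-D3(BJ)/def2-TZVP as the one at B3LYP-D3(BJ)/def2-SVP plus 6.8 kcal/mol, with a margin of 1.6 kcal/mol, as far as that span reaches from the median; such a margin covers the move from one level to the other and says nothing of the error left at the second. Applied to this step, the rule turns -22.3 kcal/mol into -15.5 kcal/mol (plus 6.8 kcal/mol); the value computed at B3LYP-D3(BJ)/def2-TZVP is -15.2 kcal/mol; the difference, 0.3 kcal/mol, is inside the margin. B3LYP-D3(BJ)/def2-TZVP puts this step's reaction energy too high: on the same geometries ωB97M-V/def2-TZVP gives -25.6 kcal/mol.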